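Bonds to make and break, from `C=[C:9]1[O:4][C:2](=O)[C@:3]1(C)CC#N>>C=[C:9]=[O:4].C[C:3](CC#N)=[C:2]=O`: C3-C9 breaks and C2-O4 breaks. As drawn, from left to right, this step is a [2+2] cycloreversion of a 4-alkylidene beta-lactone to two ketenes. Left side first: `C=[C:9]1[O:4][C:2](=O)[C@:3]1(C)CC#N` is one molecule, a four-membered ring of three carbons and one oxygen. C2 is the lactone's carbonyl carbon, and O4 is the ring oxygen that links C2 to C9. C9 carries a methylene end through an exocyclic double bond. C3 is the quaternary ring carbon, bearing a methyl group and a cyanomethyl group, and the drawing marks it as a stereocentre.

Right side: two molecules, each a ketene. `C=[C:9]=[O:4]` is the unsubstituted ketene, built from the methylene end, C9 and O4. `C[C:3](=[C:2]=O)CC#N` is the disubstituted ketene, built from C3, C2 and the carbonyl oxygen, with the methyl and cyanomethyl groups on C3. Note for later: the product side has no newly joined pair of atoms, since every bond there links atoms already bonded in the reactant. What is new is bond order: O4-C9 rises to a double bond, and C3-C2 rises to a double bond. The stereo mark on C3 in the reactant is absent from `CC(=C=O)CC#N`.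

A single level serves throughout, B3LYP-D3(BJ)/def2-SVP in the gas phase, for geometries and harmonic frequencies too; throughout this class one molecule becomes two; a reaction energy here is the product side's energy less the reactant side's, taken between the separate, relaxed molecules of the two sides. This step has an electronic reaction energy of 30.7 kcal/mol; with zero-point energy it stands at 25.9 kcal/mol: a correction of -4.8 kcal/mol. Every vibration keeps some energy even at absolute zero, its zero-point energy; one molecule ends as two, so some vibrations have turned into free motion, and the product side holds less zero-point energy. For the 8,144 computed steps of whatever class in which one molecule becomes two, the largest with 24 non-hydrogen atoms, the corrections centre on a median of -3.8 kcal/mol, with four in five between -5.0 kcal/mol and -2.4 kcal/mol; where no class is known, take 3.8 kcal/mol off the electronic reaction energy and keep a margin of 1.4 kcal/mol. The 54 steps counted for this class have their median correction at -4.9 kcal/mol, and four in five of the corrections lie between -5.3 kcal/mol and -4.5 kcal/mol; this step's own correction lies inside that range. The finer rule puts the reaction energy with zero-point energy of a further step of the class at its electronic reaction energy less 4.9 kcal/mol, margin 0.4 kcal/mol, as far as that range reaches from the median; the margins told here describe the correction's spread, not the reaction energy's accuracy. This step by the coarser rule: 26.9 kcal/mol, against 25.9 kcal/mol from the calculation, a gap of 1.0 kcal/mol, inside that rule's margin of 1.4 kcal/mol. The class's rule yields 30.7 kcal/mol less 4.9 kcal/mol, that is 25.8 kcal/mol, and leaves 0.1 kcal/mol to the computed 25.9 kcal/mol: inside the class's margin of 0.4 kcal/mol; of the two the class's rule lands nearer.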